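Notes to self, reading the drawing. A methyl ester carbonyl sits next to one reacting carbon, and a selenium bearing a methyl group and an oxygen sits on the other: `COC(=O)[CH2:1][CH2:5][Se@@:3](C)=[O:9]>>COC(=O)[CH:1]=[CH2:5].C[Se:3][OH:9]`. The step drawn here, read from left to right, is a selenoxide syn elimination.

The reactant `COC(=O)[CH2:1][CH2:5][Se@@:3](C)=[O:9]` is a two-carbon chain between those two groups. C1 is the methylene carbon attached to the ester carbonyl carbon; besides that carbon it bears C5 and two hydrogens, of which H1 is the one that moves. C5 is the methylene carbon attached to selenium; it bears C1, Se3 and two unnamed hydrogens. Se3 bears C5, the methyl group and O9, with O9 drawn doubly bonded, and the drawing gives Se3 a defined stereo configuration. The ester group carries no reacting label, and none of its bonds changes. The same goes for the methyl group on Se3, which stays on selenium.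

One molecule goes in and two come out. The H1-C1 bond breaks and the H1-O9 bond forms. C5-Se3 breaks as well, cutting the selenium unit off the chain. C1-C5 rises to a double bond, giving the alkene `[CH2:5]=[CH:1]C(=O)OC`, with C5 as its methylene end. Se3-O9 drops to a single bond, giving `C[Se:3][OH:9]`, whose oxygen now bears H1. At the saddle point the reacting atoms C1, H1, O9, Se3 and C5 form a ring of five atoms, and the ester carbonyl there is s-trans to the forming C1-C5 double bond.

Barriers from the reactant at its lowest located minimum, in electronic energy, in the gas phase, on geometries optimised at B3LYP-D3(BJ)/def2-SVP. This step's barrier is 14.9 kcal/mol at B3LYP-D3(BJ)/def2-SVP and 21.0 kcal/mol at ωB97M-V/def2-TZVP: it moves by +6.1 kcal/mol. Of its class 57 steps are computed alike: for them that move has a median of +7.7 kcal/mol, and eight of ten lie between +6.2 kcal/mol and +8.8 kcal/mol: this step lies under the lower end of that span. Add the class's median to a barrier at B3LYP-D3(BJ)/def2-SVP: in eight of ten or more of these steps the sum lay within 1.5 kcal/mol of the barrier at ωB97M-V/def2-TZVP; on a next step of the class allow for as much. For this step the sum is 22.6 kcal/mol and the barrier at ωB97M-V/def2-TZVP 21.0 kcal/mol: 1.6 kcal/mol apart, outside the allowance; with nothing added the two barriers lie 6.1 kcal/mol apart; this step is one of the 57 steps counted.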